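`C/[C:8](O)=[C:9](/O)[N:2]=[O:3]`

Let us start with the ring in which the bonds change: at the saddle point the reacting atoms C8, C9, N2 and O3 form a ring of four atoms. We draw the starting material, `C/[C:8](O)=[C:9](/O)[N:2]=[O:3]`, and read it off. C8 carries a methyl group and a hydroxyl group and is double-bonded to C9. C9 carries the other hydroxyl group and the nitroso group, N2 double-bonded to O3. The product on the right of the board is `C[C:8]1(O)[O:3][N:2]=[C:9]1O`.

What has to happen to get from one drawing to the other? The nitroso oxygen reaches round to the carbon at the other end of the chain, and C8-O3 forms. C9-C8 drops to a single bond. C9-N2 rises to a double bond. N2-O3 drops to a single bond. One new bond, three bonds that change their order, and nothing breaks.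

Now we need energies, and we need to say what we mean by them: unless something else is named, an energy here is an electronic energy at B3LYP-D3(BJ)/def2-SVP in the gas phase, and a barrier is counted from the minimum at the reactant end of the path. That is also the level at which the saddle point and the minima on both sides were optimised; every other level we write up is a single point on those structures.

Here are the questions we put on the board. How high is the climb into this saddle point? And what happens to that number when we keep the structures and go to another level?

We take the shifts before the numbers themselves, beginning with the level that shares the basis set. Here, set against B3LYP-D3(BJ)/def2-SVP, B3LYP/def2-SVP//B3LYP-D3(BJ)/def2-SVP moves the barrier, counted from the minimum at the reactant end of the path, by 0.1 kcal/mol, which counts as about the same, both in electronic energy in the gas phase. Then the level with the other functional and the other basis set, where, set against B3LYP-D3(BJ)/def2-SVP, ωB97M-V/def2-TZVP//B3LYP-D3(BJ)/def2-SVP moves the barrier, counted from the minimum at the reactant end of the path, by 1.0 kcal/mol, which counts as about the same, both in electronic energy in the gas phase.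

Now the barriers, in the same order of levels, written in one line under the drawing of the saddle point: keeping the structures of the saddle point and of the minima on both sides as B3LYP-D3(BJ)/def2-SVP gave them, the barrier in electronic energy above the minimum at the reactant end of the path in the gas phase is 26.5 kcal/mol at B3LYP-D3(BJ)/def2-SVP, 26.6 kcal/mol at B3LYP/def2-SVP and 25.6 kcal/mol at ωB97M-V/def2-TZVP.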